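`C/[CH:5]=[CH:9]/[CH:7]=[CH2:1].N#C[C:6](C#N)=[CH2:2]`

On the board we have a methyl group on C5, at one end of a four-carbon chain, and two cyano groups on C6, while C1 and C2 are bare methylene ends. C7 and C9 sit in the middle of the chain, each with one hydrogen. Drawn in full, our step is `C/[CH:5]=[CH:9]/[CH:7]=[CH2:1].N#C[C:6](C#N)=[CH2:2]>>C[C@H:5]1[CH:9]=[CH:7][CH2:1][CH2:2][C:6]1(C#N)C#N`. Let us walk along the labels. C1-C2 forms and C5-C6 forms, two new bonds, and a six-membered ring closes. C7-C9 rises to a double bond, while C1-C7, C9-C5 and C2-C6 each drop to a single bond. The methyl group ends up on a ring carbon next to the carbon with both cyano groups.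

As drawn, from left to right, this step is a Diels-Alder reaction.

What should we look for before any energy appears? From the structures, one would expect the two cyano groups to pull electron density out of the alkene and lower its empty orbital. The forecaster reasoned that the methyl group on C5 should raise the filled orbital of the diene. That sharper match should lower the barrier. The forecaster reasoned that the step trades two pi bonds for two new ring bonds, so the reaction should be strongly exothermic. It thought the cyano groups would lose some conjugation with the alkene, and that this would trim the gain slightly.

We turn to the calculation: what follows is electronic energy at ωB97M-V/def2-TZVP on geometries from B3LYP-D3(BJ)/def2-SVP in the gas phase, with each barrier counted from the separated molecules, wherever nothing else is named. For the climb to the saddle point, the calculation finds a 10.3 kcal/mol barrier at ωB97M-V/def2-TZVP//B3LYP-D3(BJ)/def2-SVP in the gas phase, in electronic energy, above the separated molecules. The blind forecast of 12.0 kcal/mol for the barrier in electronic energy above the separated molecules at ωB97M-V/def2-TZVP//B3LYP-D3(BJ)/def2-SVP in the gas phase lies 1.7 kcal/mol over the calculated value and counts as a hit.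

Now we keep the structures on the board and change the method. Level after level on the same structures (the saddle point and the minima on both sides, from B3LYP-D3(BJ)/def2-SVP), the barrier in electronic energy above the separated molecules in the gas phase reads 3.4 kcal/mol at B3LYP-D3(BJ)/def2-SVP, 6.3 kcal/mol at B3LYP-D3(BJ)/def2-TZVP, 7.1 kcal/mol at M06-2X/6-311+G(d,p), 7.0 kcal/mol at ωB97X-D/def2-SVP and 10.3 kcal/mol at ωB97M-V/def2-TZVP. Taking each change in turn, in electronic energy in the gas phase, the change from B3LYP-D3(BJ)/def2-SVP to B3LYP-D3(BJ)/def2-TZVP//B3LYP-D3(BJ)/def2-SVP raises the barrier, counted from the separated molecules, by 2.9 kcal/mol. Next, in electronic energy in the gas phase, the change from B3LYP-D3(BJ)/def2-SVP to M06-2X/6-311+G(d,p)//B3LYP-D3(BJ)/def2-SVP raises the barrier, counted from the separated molecules, by 3.7 kcal/mol. Likewise, in electronic energy in the gas phase, the change from B3LYP-D3(BJ)/def2-SVP to ωB97X-D/def2-SVP//B3LYP-D3(BJ)/def2-SVP raises the barrier, counted from the separated molecules, by 3.6 kcal/mol.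

Last we change the medium around the same structures: at B3LYP-D3(BJ)/def2-SVP, in electronic energy, a conductor-like polarizable continuum model of acetonitrile in place of the gas phase lowers the barrier, counted from the separated molecules, by 1.7 kcal/mol. Alongside that, at B3LYP-D3(BJ)/def2-SVP, in electronic energy, the SMD (solvation model based on density) continuum model of acetonitrile in place of the gas phase lowers the barrier, counted from the separated molecules, by 2.1 kcal/mol. A second solvent completes the set: at B3LYP-D3(BJ)/def2-SVP, in electronic energy, a conductor-like polarizable continuum model of toluene in place of the gas phase moves the barrier, counted from the separated molecules, by 0.9 kcal/mol: the two values count as about the same. Beside it, at B3LYP-D3(BJ)/def2-SVP, in electronic energy, the SMD (solvation model based on density) continuum model of toluene in place of the gas phase moves the barrier, counted from the separated molecules, by 0.7 kcal/mol: the two values count as about the same.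

Where does the step lead? The path ends with a -44.4 kcal/mol reaction energy at ωB97M-V/def2-TZVP//B3LYP-D3(BJ)/def2-SVP in the gas phase, in electronic energy, between the minima at the two ends of the path. We also note a -38.6 kcal/mol reaction energy at B3LYP-D3(BJ)/def2-SVP in the gas phase, in electronic energy, between the minima at the two ends of the path. We finally write down a -47.4 kcal/mol reaction energy at ωB97M-V/def2-TZVP//B3LYP-D3(BJ)/def2-SVP in the gas phase, in electronic energy, between the separate, relaxed molecules of the two sides. The blind forecast of -40.0 kcal/mol for the reaction energy in electronic energy between the separate, relaxed molecules of the two sides at ωB97M-V/def2-TZVP//B3LYP-D3(BJ)/def2-SVP in the gas phase lies 7.4 kcal/mol over the calculated value.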